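The bonds to settle in `C[N+:3](=[CH2:10])[CH-:2]/[C:5](C)=[C:1](/c1ncco1)[CH3:6]>>C[N:3]([CH3:10])/[CH:2]=[C:5](/C)[C:1](c1ncco1)=[CH2:6]` are H6-C6, which breaks, and H6-C10, which forms.

The step drawn here, read from left to right, is a [1,6] shift of hydrogen from a methyl group, cis to the dipole on the far carbon of the vinyl group, to the methylene end of a vinyl azomethine ylide, giving an N-methyl-1-aminodiene.

Which groups stand along the chain? C6 is a methyl carbon on C1, and C1 also carries the five-membered ring with its nitrogen and oxygen. C1 is double-bonded to C5, which bears a methyl group and is joined to C2. C2 has the formal negative charge and N3 the formal positive charge. N3 is double-bonded to C10 and bears a methyl group of its own. H6 has to pass from one end of this chain to the other.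

What else does the drawing ask for? In the product, C6-C1 rises to a double bond and C5-C2 rises to a double bond, while C1-C5 drops to a single bond and N3-C10 drops to a single bond. C10 ends as a methyl carbon on N3.

How long are the two bonds to H6 on the way across? The calculation finds an H6-C6 distance of 1.12 Å at the reactant end of the path. The saddle point has H6-C10 at 1.47 Å and H6-C6 at 1.29 Å at the transition state, and the path ends with an H6-C10 distance of 1.11 Å at the product end of the path.

Charges are IAO charges and bond orders are Wiberg bond orders in the IAO basis, at B3LYP-D3(BJ)/def2-SVP. How far has each of the two bonds come? H6-C6 stands at 39% of its change in bond order at the transition state, and H6-C10 stands at 37% of its change in bond order. H6-C6 and H6-C10 are about equally far along at the transition state, and the step has a synchronicity of 0.98 at the transition state.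

Where does the saddle point lie between reactant and product? On average the two forming and breaking bonds stand at 38% of their change in bond order at the transition state. The transition state is early, and the path has a single stage.

And the bonds along the chain? The saddle point has a bond order of 1.26 for C6-C1 at the transition state and a bond order of 1.46 for C5-C2. Beside these stand a bond order of 1.32 for C1-C5 and a bond order of 1.23 for N3-C10.

What charge does H6 carry as it crosses? The calculation assigns a charge of 0.12 e on H6 at the reactant end of the path and a charge of 0.13 e on H6 at the transition state. The carbon it leaves has a charge of -0.39 e on C6 at the reactant end of the path and a charge of -0.36 e on C6 at the transition state. The carbon it reaches has a charge of -0.30 e on C10 at the reactant end of the path and a charge of -0.27 e on C10 at the transition state.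

How high is the climb? Unless the sentence names something else, read every energy as free energy (low modes after Grimme, 1 atm) at ωB97M-V/def2-TZVP on geometries from B3LYP-D3(BJ)/def2-SVP in the gas phase and every barrier as measured from the minimum at the reactant end of the path. In the calculation, one set of structures, the saddle point and the minima on both sides as optimised at B3LYP-D3(BJ)/def2-SVP, gives a barrier in free energy (low modes after Grimme, 1 atm) above the minimum at the reactant end of the path in the gas phase of 2.8 kcal/mol at B3LYP-D3(BJ)/def2-SVP, 3.0 kcal/mol at B3LYP-D3(BJ)/6-31G(d), 4.8 kcal/mol at B3LYP-D3(BJ)/def2-TZVP, 2.4 kcal/mol at ωB97X-D/def2-SVP and 5.1 kcal/mol at ωB97M-V/def2-TZVP.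

What does a surrounding medium do to this climb, with formal charges drawn on N3 and C2? The barrier, counted from the minimum at the reactant end of the path, moves by 0.5 kcal/mol on the way from the gas phase into the SMD (solvation model based on density) continuum model of acetonitrile, at B3LYP-D3(BJ)/def2-SVP, in electronic energy: the two values count as about the same. The barrier, counted from the minimum at the reactant end of the path, moves by 0.2 kcal/mol on the way from the gas phase into the SMD (solvation model based on density) continuum model of toluene, at B3LYP-D3(BJ)/def2-SVP, in electronic energy: the two values count as about the same.

Where does the step end? The path closes with a reaction energy of -23.0 kcal/mol at ωB97M-V/def2-TZVP//B3LYP-D3(BJ)/def2-SVP in the gas phase, in free energy (low modes after Grimme, 1 atm), between the minima at the two ends of the path.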